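Start with what sits on the reacting carbons. The diene `[CH2:2]=[CH:7][C:6](=[CH2:1])Br` runs C1, C6, C7, C2, with bromine on the inner carbon C6 and plain methylene ends at C1 and C2. The alkene partner `[CH2:5]=[C:9](F)C(=O)OC` has a bare methylene at C5, while C9 carries both fluorine and the methyl ester group. In the same step C2-C5 forms and C1-C9 forms, C7-C6 rises to a double bond, C1-C6, C2-C7 and C5-C9 drop to single bonds, and the product `COC(=O)[C@]1(F)CCC=C(Br)C1` is a cyclohexene with bromine on its double bond. The reacting atoms make a ring of six at the transition state, which is endo.

From the structures alone, the forecaster reasoned that the ester and the fluorine on C9 both pull electron density out of the alkene, and that this should pair reasonably with the diene. It reasoned that bringing the brominated diene into its reactive shape would cost something. The forecaster thought the position of bromine relative to C9 would add a penalty, so it expected a climb somewhat above that of a simple acrylate. On the energy released, the forecaster argued that trading two pi bonds for two carbon-carbon single bonds should pay well. It thought that the quaternary C9 and the ester's lost conjugation would trim that payoff.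

For the energies, the level is ωB97M-V/def2-TZVP//B3LYP-D3(BJ)/def2-SVP in the gas phase and the energies are given in electronic energy, unless something else is named; a barrier is counted from the separated molecules. The saddle point then shows a barrier in electronic energy above the separated molecules at ωB97M-V/def2-TZVP//B3LYP-D3(BJ)/def2-SVP in the gas phase that comes to 18.8 kcal/mol. The blind forecast of 19.0 kcal/mol for the barrier in electronic energy above the separated molecules at ωB97M-V/def2-TZVP//B3LYP-D3(BJ)/def2-SVP in the gas phase lies 0.2 kcal/mol over the calculated value and counts as a hit. As for the overall energy change, the blind forecast of -33.0 kcal/mol for the reaction energy in electronic energy between the separate, relaxed molecules of the two sides at ωB97M-V/def2-TZVP//B3LYP-D3(BJ)/def2-SVP in the gas phase lies 17.0 kcal/mol over the calculated value.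

The two partners can also meet in a complex on the way, and that is a second starting point for the count. From there the calculation finds a barrier in electronic energy above the complex of the two partners at ωB97M-V/def2-TZVP//B3LYP-D3(BJ)/def2-SVP in the gas phase that comes to 22.0 kcal/mol.

Keeping the structures and changing the method gives a spread: on the geometries optimised at B3LYP-D3(BJ)/def2-SVP, the saddle point's and those of the minima on both sides, the barrier in electronic energy above the separated molecules in the gas phase comes to 11.2 kcal/mol at B3LYP-D3(BJ)/def2-SVP, 21.0 kcal/mol at B3LYP/6-31G(d), 15.7 kcal/mol at B3LYP-D3(BJ)/def2-TZVP, 17.9 kcal/mol at M06-2X/def2-TZVP and 18.8 kcal/mol at ωB97M-V/def2-TZVP. Against the geometry's own method, going from B3LYP-D3(BJ)/def2-SVP to B3LYP/6-31G(d)//B3LYP-D3(BJ)/def2-SVP, in electronic energy in the gas phase, raises the barrier, counted from the separated molecules, by 9.7 kcal/mol. With a solvent model switched on, going from the gas phase to the SMD (solvation model based on density) continuum model of toluene at B3LYP-D3(BJ)/def2-SVP, in electronic energy, moves the barrier, counted from the separated molecules, by 0.5 kcal/mol, which counts as about the same. For the polar medium, going from the gas phase to the SMD (solvation model based on density) continuum model of acetonitrile at B3LYP-D3(BJ)/def2-SVP, in electronic energy, lowers the barrier, counted from the separated molecules, by 1.1 kcal/mol.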